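`CN(C)C(=O)[C@@]1(C)C[C@H:5]2[N:6]=[N:2][C@@H:1]1[CH:7]=[N:9]2>>CN(C)C(=O)[C@@]1(C)C[CH:5]=[N:9][CH:7]=[CH:1]1.[N:2]#[N:6]`

`CC1(C)C[C@H:5]2[N:6]=[N:2][C@@H:1]1[CH:7]=[N:9]2>>CC1(C)C[CH:5]=[N:9][CH:7]=[CH:1]1.[N:2]#[N:6]`

One class holds both reactions shown: taken from left to right as drawn, either one is a retro-Diels-Alder loss of dinitrogen from the bridged adduct of an azine and an alkene or allene.

The one change between the two structures is a single group: on the ring carbon that also bears a methyl group, the dimethylcarbamoyl member carries a dimethylcarbamoyl group where the methyl member carries a second methyl group. On the left-hand side of each reaction stands one bridged bicyclic molecule, its two bridgehead carbons linked by three bridges of two atoms each: a carbon-carbon bridge, a nitrogen-nitrogen double bond and a carbon-nitrogen double bond. On the right-hand side stand two molecules: a six-membered ring holding one nitrogen, and dinitrogen. Both reactions change the same bonds. C1-N2 and N6-C5 are gone, so N2 and N6 stand apart from the ring as dinitrogen, and N2-N6 rises to a triple bond. C1-C7 rises to a double bond, and so does C5-N9, while N9-C7 drops to a single bond. On the left-hand side the changed group sits on the ring carbon next to the bridgehead C1, one ring methylene away from C5. On the right-hand side it has the same place: next to C1, now a doubly bonded ring carbon, and one methylene from C5, now doubly bonded to N9.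

For both members the reaction energy is taken between the separate, relaxed molecules of the two sides, right-hand side less left-hand side; what is compared throughout is the electronic reaction energy in the gas phase; which member has the lower, that is the more negative, reaction energy is said only for differences above 1.0 kcal/mol; the four numbers rest on the structures optimised at B3LYP-D3(BJ)/def2-SVP. At B3LYP-D3(BJ)/def2-SVP the reaction energy of the dimethylcarbamoyl member is -32.6 kcal/mol and that of the methyl member -30.6 kcal/mol; the two differ by 2.0 kcal/mol, with the dimethylcarbamoyl member the lower. The reaction energies at ωB97M-V/def2-TZVP are -35.0 kcal/mol (the dimethylcarbamoyl member) and -34.0 kcal/mol (the methyl member); with a difference of 1.0 kcal/mol no lower member is named. The difference, the methyl member's reaction energy less the dimethylcarbamoyl member's, is itself a reaction energy: that of a formal exchange, the methyl member's reaction run forwards and the dimethylcarbamoyl member's run backwards. As the level changes, the dimethylcarbamoyl member's reaction energy shifts by -2.4 kcal/mol, the methyl member's by -3.4 kcal/mol: the difference goes from +2.0 kcal/mol to +1.0 kcal/mol, a change of 1.0 kcal/mol. For 416 counted pairs from 385 reactions of the class, the median sizes are 3.1 kcal/mol for the shift of a reaction energy and 0.2 kcal/mol for the change of a difference; in eight pairs out of ten the change stays at 0.5 kcal/mol or less; for the 191 pairs that can be ranked at B3LYP-D3(BJ)/def2-SVP, the ranking at ωB97M-V/def2-TZVP is the same in 168, reversed in none and too close to call in 23; this pair is one of the pairs counted for the class. On a further pair from this class, the difference at B3LYP-D3(BJ)/def2-SVP is kept as the estimate at ωB97M-V/def2-TZVP, with 0.5 kcal/mol either way covering eight cases out of ten; the lower member stays the lower in 168 of 191 pairs that can be ranked; for a single reaction energy the median shift is 3.1 kcal/mol: at least twice a difference's 0.2 kcal/mol; the 0.5 kcal/mol reflects how the differences scatter, not how accurate either level is. In this pair the difference changes by 1.0 kcal/mol, outside the rule's 0.5 kcal/mol; the ranking that can be given at B3LYP-D3(BJ)/def2-SVP, with the dimethylcarbamoyl member lower, is too close to call at ωB97M-V/def2-TZVP.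

How often such an estimate holds was counted on some computed cases of the class; for further cases it may hold less often.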